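The reactant `C[C@H:6]1[C:8](=O)[O:5][CH2:1][CH:7]=[C:9]1Cl` is a six-membered ring. C6 carries a methyl group and one hydrogen, and it is a stereocentre as drawn. Its ring neighbours are C8, the carbonyl carbon of an ester group, and C9, an alkene carbon that bears the chlorine. The ring oxygen of the ester group is O5. O5 is joined to the methylene carbon C1, and C1 is joined to C7, the alkene carbon that forms the double bond to C9. Two bonds of the ring break, C6-C8 and C1-O5. C6-C9 rises to a double bond, and so does C7-C1. C9-C7 drops to a single bond, and O5-C8 rises to a double bond. The methyl group stays on C6 and the chlorine stays on C9, so both end up on the diene `C=C/C(Cl)=C/C`, while O5, C8 and the carbonyl oxygen leave as `O=C=O`.

As drawn, from left to right, this step is a retro-hetero-Diels-Alder loss of carbon dioxide from a 3,6-dihydro-2-pyranone to a diene.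

The forecaster reasoned that the ring would fall apart across its two saturated bonds in one cyclic shift of six electrons. It expected no intermediate, so the path should pass a single transition state in one stage. The forecaster argued that the two bonds would not need to break in step. The forecaster judged C1-O5 to be an allylic bond that would be weaker and more polar than a carbon-carbon bond. It thought that the carbonyl on C8 would stabilise the oxygen end as it moved toward the carbon dioxide fragment. It reasoned that C6 might stabilise developing radical or cationic character through its methyl group and its chlorinated neighbour, but that C6-C8 would still resist stretching. The forecaster concluded that C1-O5 would change before C6-C8. The forecaster thought that carbon dioxide would be a very stable fragment and that two single bonds traded for two pi bonds would offset this, so the step should come out roughly thermoneutral. It inferred that the transition state should lie central on the path. The forecaster reasoned that much bond breaking would have to be paid for on the way to the transition state, and it expected the methyl and chloro substituents to lower the barrier by conjugating in the forming diene.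

The path can now be followed from the reactant end. Unless something else is named, an energy here is an electronic energy at B3LYP-D3(BJ)/def2-SVP in the gas phase, and a barrier is counted from the minimum at the reactant end of the path. By bond order is meant the Wiberg bond order in the IAO basis, by charge the IAO charge. What there is to look at in the molecule is the pair of ring bonds that break. In the calculation, at 2% of the stretch of the path in which the bonds change the electronic energy at B3LYP-D3(BJ)/def2-SVP in the gas phase is 10.1 kcal/mol above the minimum at the reactant end of the path, with C6-C8 at 1.54 Å (bond order 0.91), C1-O5 at 1.58 Å (0.86).

How many stages does the path run through? The blind forecast that the path would run in one stage holds: the path has a single stage.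

Where does the transition state lie? On the computed path, the transition state comes at 51% of the stretch of the path in which the bonds change. As for its position, the blind forecast that the transition state would be central holds: judged by how far the bond changes have come, the transition state is central.

How high is that saddle point? The climb comes out as a 37.4 kcal/mol barrier in electronic energy above the minimum at the reactant end of the path at B3LYP-D3(BJ)/def2-SVP in the gas phase. Beside it stands a 43.3 kcal/mol barrier in electronic energy above the minimum at the reactant end of the path at ωB97M-V/def2-TZVP//B3LYP-D3(BJ)/def2-SVP in the gas phase. The blind forecast of 42.0 kcal/mol for the barrier in electronic energy above the minimum at the reactant end of the path at B3LYP-D3(BJ)/def2-SVP in the gas phase came out 4.6 kcal/mol too high.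

Do C1-O5 and C6-C8 change together or one after the other? Each bond can be followed on its own along the computed path. C1-O5 is half changed at 39% of the stretch of the path in which the bonds change. C6-C8 is half changed at 58% of that stretch. C1-O5 is further along than C6-C8 at the transition state. The sequence: the blind forecast that C1-O5 would change before C6-C8 along the path holds: along the path C1-O5 changes before C6-C8.

Past the saddle point, the same pair of ring bonds is the thing to look at again: at 75% of the stretch of the path in which the bonds change the electronic energy at B3LYP-D3(BJ)/def2-SVP in the gas phase is 28.3 kcal/mol above the minimum at the reactant end of the path, with C6-C8 at 2.10 Å (bond order 0.24), C1-O5 at 2.32 Å (0.08). At 75% of that stretch the path is not yet at its end: the energy there lies 30.6 kcal/mol above the minimum at the product end of the path. The step has a -2.3 kcal/mol reaction energy in electronic energy between the minima at the two ends of the path at B3LYP-D3(BJ)/def2-SVP in the gas phase.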